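How high is the barrier in this ring closure, and what does its transition state look like?

Let us walk through it as a forecaster did when given the same question blind. That forecaster could see the structures, the bonds that change, the level and the medium, but it could see no number from the calculation. Here is the step as drawn: `C1CC1[N+:7](=[CH2:9])[O-:1].CC(C)OC[C:8]#[CH:3]>>CC(C)OC[C:8]1=[CH:3][CH2:9][N:7](C2CC2)[O:1]1`. The step drawn here, read from left to right, is a 1,3-dipolar cycloaddition of a nitrone to an alkyne. Partner A is `[CH2:9]=[N+:7]([O-:1])C1CC1`, which bears O1, N7 and C9, and partner B is `[CH:3]#[C:8]COC(C)C`, which bears C3 and C8.

Before any numbers, read the drawing slowly. In partner A, the positively charged N7 carries a cyclopropyl group, a double bond to the methylene carbon C9, and O1 with its negative charge. In partner B, C3 is the terminal alkyne carbon, and C8 is the internal one, which bears the isopropoxymethyl group. Two bonds form, C9-C3 and O1-C8, so a five-membered ring of O1, N7, C9, C3 and C8 closes. C9-N7 drops to a single bond, and C3-C8, a triple bond on the left, is drawn double on the right.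

Now the forecaster's reasoning. The forecaster reasoned that C9-C3 would be the shorter forming bond because it mistook C9 for the more nucleophilic end, which in a nitrone is the oxygen, and saw C3 as the more accessible alkyne carbon. The forecaster expected O1-C8 to stay the longer one because oxygen should be less polarizable and the substituent on C8 should hold it back. The forecaster reasoned that an alkyne would be a poorer partner here than an alkene. It reasoned that the cyclopropyl group would do little electronically and that the cost of bringing two partners together would push the free-energy barrier up. The forecaster pictured the alkyne still nearly linear and the nitrone only slightly pyramidalized at the transition state, and it concluded that the position would be early.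

Now let us turn to the calculation, one item at a time. The path has a single stage, and its saddle point carries a single imaginary frequency of 403i cm-1. Look at what the atoms do in that motion. C9-C3 makes up 72% of the stretching of the two forming bonds in the imaginary mode, and O1-C8 makes up 28% of the stretching of the two forming bonds in the imaginary mode.

Take the carbon end of the new ring next. The optimised structure has C9-C3 measuring 2.12 Å at the transition state. The forecast of 2.22 Å for C9-C3 came out 0.10 Å too long, which counts as a hit.

The oxygen end comes next, with O1-C8 measuring 2.20 Å in the same structure. The forecast of 2.40 Å for O1-C8 came out 0.20 Å too long.

For a sense of scale, the closed ring has C9-C3 measuring 1.51 Å at the product end of the path and O1-C8 measuring 1.37 Å.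

Lengths alone leave open how far the bonding has come, and bond orders help with that. By bond order is meant the Wiberg bond order in the IAO basis, by charge the IAO charge, at B3LYP-D3(BJ)/def2-SVP. The new links show a C9-C3 bond order of 0.38 at the transition state and an O1-C8 bond order of 0.27. The bonds of the two partners that are changing in computed order show a C9-N7 bond order of 1.37, a C3-C8 bond order of 2.48 and an N7-O1 bond order of 1.23, though that last bond is drawn single on both sides. Expressed as progress, C9-C3 has made 38% of its change in bond order, while O1-C8 has made 26% of its change in bond order. The step has a synchronicity of 0.81 at the transition state. On average the two forming bonds stand at 32% of their change in bond order at the transition state. The blind forecast that the transition state would be early holds: this is an early transition state.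

That leaves the energy, which is what you asked about first. The setting, unless another is named: free energy (low modes after Grimme, 1 M), ωB97M-V/def2-TZVP//B3LYP-D3(BJ)/def2-SVP, the gas phase, with a barrier measured from the complex of the two partners. Getting partner A into shape takes 12.3 kcal/mol of electronic energy to distort partner A into its transition-state shape at B3LYP-D3(BJ)/def2-SVP in the gas phase. Partner B needs 9.9 kcal/mol of electronic energy to distort partner B into its transition-state shape at B3LYP-D3(BJ)/def2-SVP in the gas phase. Against those costs stands an electronic interaction energy of -14.9 kcal/mol between the two distorted partners at the transition state at B3LYP-D3(BJ)/def2-SVP in the gas phase. On the orbital side, the two partners face each other across a gap of 6.7 eV from the HOMO of partner A to the LUMO of partner B at B3LYP-D3(BJ)/def2-SVP and a gap of 6.5 eV from the HOMO of partner B to the LUMO of partner A at B3LYP-D3(BJ)/def2-SVP.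

For the electronic picture, the step has a barrier that comes to 7.2 kcal/mol above the separated molecules, in electronic energy at B3LYP-D3(BJ)/def2-SVP in the gas phase. The step as a whole comes with a reaction energy of -38.8 kcal/mol between the minima at the two ends of the path, in free energy (low modes after Grimme, 1 M) at ωB97M-V/def2-TZVP//B3LYP-D3(BJ)/def2-SVP in the gas phase. Your question finds its answer in a barrier that comes to 19.2 kcal/mol above the complex of the two partners, in free energy (low modes after Grimme, 1 M) at ωB97M-V/def2-TZVP//B3LYP-D3(BJ)/def2-SVP in the gas phase. The blind forecast of 24.0 kcal/mol for the barrier in free energy (low modes after Grimme, 1 M) above the complex of the two partners at ωB97M-V/def2-TZVP//B3LYP-D3(BJ)/def2-SVP in the gas phase came out 4.8 kcal/mol too high.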